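How high is the barrier of this step, when one saddle point can be quoted with several different numbers?

Let's start with the drawing: `C[S:7][O:3][CH2:1][C:9]#[C:5]C(F)(F)C(F)(F)F>>C[S@@:7](=[O:3])[C:5](C(F)(F)C(F)(F)F)=[C:9]=[CH2:1]`. On the left, S7 carries a methyl group and is joined to O3. O3 sits on the methylene carbon C1, and C1 is joined to the alkyne carbon C9. The other alkyne carbon, C5, bears the pentafluoroethyl group. On the right, S7 is bonded to C5 and O3 has become a sulfinyl oxygen, with C5, C9 and C1 forming the allene.

The step drawn here, read from left to right, is a [2,3]-sigmatropic rearrangement of a propargylic sulfenate to an allenyl sulfoxide.

C5-S7 forms and C1-O3 breaks in this step, and C9-C1 rises to a double bond. At the transition state the reacting atoms form a ring of five atoms.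

The forecaster reasoned that the barrier would depend on how easily the chain closes into that ring. It thought sulfur would be soft and nucleophilic toward C5. The pentafluoroethyl group should leave C5 electron-poor and ready to accept charge from sulfur. The forecaster judged the methyl group on sulfur too small to matter. It expected these groups to help the step.

For the whole step, the forecaster argued that the new sulfinyl group would be the main driving force. It expected a small loss from trading a carbon-oxygen bond for a carbon-sulfur bond. The allene should cost a little as well, though substituents on it were thought to stabilize it. The forecaster concluded that the step should run clearly downhill.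

To put numbers on this, we need a convention. Here the level is ωB97M-V/def2-TZVP//B3LYP-D3(BJ)/def2-SVP in the gas phase, energies are told in electronic energy and a barrier is measured from the reactant at its lowest located minimum, save where something else is named. On that footing, the saddle point stands at a barrier of 14.8 kcal/mol at ωB97M-V/def2-TZVP//B3LYP-D3(BJ)/def2-SVP in the gas phase, in electronic energy, above the reactant at its lowest located minimum. The blind forecast of 19.0 kcal/mol for the barrier in electronic energy above the reactant at its lowest located minimum at ωB97M-V/def2-TZVP//B3LYP-D3(BJ)/def2-SVP in the gas phase turned out 4.2 kcal/mol too high.

Now let's go through the kinds of energy. With zero-point energy, the step has a barrier of 13.4 kcal/mol at ωB97M-V/def2-TZVP//B3LYP-D3(BJ)/def2-SVP in the gas phase, in electronic energy with zero-point energy, above the reactant at its lowest located minimum. Enthalpy comes next, with a barrier of 13.0 kcal/mol at ωB97M-V/def2-TZVP//B3LYP-D3(BJ)/def2-SVP in the gas phase, in enthalpy, above the reactant at its lowest located minimum.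

The free energy of activation is the difference in Gibbs free energy between the saddle point and the reactant it starts from. The harmonic treatment gives a barrier of 14.4 kcal/mol at ωB97M-V/def2-TZVP//B3LYP-D3(BJ)/def2-SVP in the gas phase, in free energy (harmonic, 1 atm), above the reactant at its lowest located minimum. Treating the low modes after Grimme, the calculation reaches a barrier of 13.9 kcal/mol at ωB97M-V/def2-TZVP//B3LYP-D3(BJ)/def2-SVP in the gas phase, in free energy (low modes after Grimme, 1 atm), above the reactant at its lowest located minimum.

The standard state is the remaining choice. The harmonic treatment then has a barrier of 14.4 kcal/mol at ωB97M-V/def2-TZVP//B3LYP-D3(BJ)/def2-SVP in the gas phase, in free energy (harmonic, 1 M), above the reactant at its lowest located minimum. The low-mode treatment has a barrier of 13.9 kcal/mol at ωB97M-V/def2-TZVP//B3LYP-D3(BJ)/def2-SVP in the gas phase, in free energy (low modes after Grimme, 1 M), above the reactant at its lowest located minimum.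

Where does the step lead? The calculation ends it at a -5.6 kcal/mol reaction energy at ωB97M-V/def2-TZVP//B3LYP-D3(BJ)/def2-SVP in the gas phase, in electronic energy, between the minima at the two ends of the path. The step also shows a -5.6 kcal/mol reaction energy at ωB97M-V/def2-TZVP//B3LYP-D3(BJ)/def2-SVP in the gas phase, in electronic energy, between the reactant and the product, each at its lowest located minimum. The geometry method returns a 3.1 kcal/mol reaction energy at B3LYP-D3(BJ)/def2-SVP in the gas phase, in electronic energy, between the minima at the two ends of the path. The blind forecast of -18.0 kcal/mol for the reaction energy in electronic energy between the reactant and the product, each at its lowest located minimum at ωB97M-V/def2-TZVP//B3LYP-D3(BJ)/def2-SVP in the gas phase turned out 12.4 kcal/mol too low.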